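`[CH3:1][OH:7].CC(C)/[CH:3]=[N:5]/C`

Two bonds have to be made, H1-C3 and H7-N5, and two have to be broken, H1-C1 and O7-H7. The reaction as drawn is `[CH3:1][OH:7].CC(C)/[CH:3]=[N:5]/C>>[CH2:1]=[O:7].CC(C)[CH2:3][NH:5]C`. As drawn, from left to right, this step is an uncatalysed transfer of two hydrogens from an alcohol to an imine. The alcohol `[CH3:1][OH:7]` holds H1 on its carbon C1 and H7 on its oxygen O7, and C1 carries two further hydrogens. The imine `CC(C)/[CH:3]=[N:5]/C` has a double bond between C3 and N5, an isopropyl group and one hydrogen on C3, and a methyl group on N5. Both partners are neutral as drawn. H1 passes from C1 to C3, and H7 passes from O7 to N5, so the alcohol gives up both hydrogens and the imine takes up both. In the drawing C1-O7 rises to a double bond and C3-N5 drops to a single bond. The products are `[CH2:1]=[O:7]`, with O7 bare of hydrogen, and the amine `C[NH:5][CH2:3]C(C)C`, with two hydrogens on C3 and one on N5.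

Two conventions apply to the numbers from here on. Throughout, the level is B3LYP-D3(BJ)/def2-SVP in the gas phase and the energies are given in electronic energy, unless something else is named; a barrier is counted from the complex of the two partners. For the bonds, the charges are IAO charges and the bond orders are of Wiberg's kind, in the IAO basis. The four labelled bonds are the ones to watch along the path, H1-C3 and H7-N5 on the side of the imine, H1-C1 and O7-H7 on the side of the alcohol. Where do H1 and H7 stand between their old and new partners partway up the climb? At 25% of the stretch of the path in which the bonds change the electronic energy at B3LYP-D3(BJ)/def2-SVP in the gas phase is 23.2 kcal/mol above the complex of the two partners, with H1-C3 at 1.72 Å (bond order 0.12), H7-N5 at 1.42 Å (0.26), H1-C1 at 1.14 Å (0.83), O7-H7 at 1.05 Å (0.62). Where does the transition state lie? The transition state lies at 45% of the stretch of the path in which the bonds change. How high does it stand? The path presents a 32.5 kcal/mol barrier in electronic energy above the complex of the two partners at B3LYP-D3(BJ)/def2-SVP in the gas phase. Beside that figure stands a 38.1 kcal/mol barrier in electronic energy above the complex of the two partners at ωB97M-V/def2-TZVP//B3LYP-D3(BJ)/def2-SVP in the gas phase. How far have the four bonds changed at that point? The four forming and breaking bonds have made 51% of their change in bond order at the transition state, on average: by that measure (under 40% early, over 60% late) it is central; where it lies on the way, in per cent of the stretch, is another measure. Along the path the bonds change in one stage.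

Then the atoms to look at are again the former H1 on C3 and the former H7 on N5, with C1 and O7 as their old partners. At 93% of the stretch of the path in which the bonds change the electronic energy at B3LYP-D3(BJ)/def2-SVP in the gas phase is 13.5 kcal/mol above the complex of the two partners, with H1-C3 at 1.13 Å (bond order 0.85), H7-N5 at 1.02 Å (0.85), H1-C1 at 1.87 Å (0.08), O7-H7 at 1.81 Å (0.05). The point at 93% of that stretch is not the path's end: its energy stands 6.4 kcal/mol above the minimum at the product end of the path. For the whole step the calculation gives a reaction energy of 7.1 kcal/mol in electronic energy between the minima at the two ends of the path at B3LYP-D3(BJ)/def2-SVP in the gas phase.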